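`COC(=O)[C:5]#[N+:6][N-:3]C.O=C(C(F)(F)F)[CH:1]=[CH2:4]`

Five atoms make up the ring in which the bonds change: C5, N6 and N3 of `COC(=O)[C:5]#[N+:6][N-:3]C`, with C1 and C4 of `O=C(C(F)(F)F)[CH:1]=[CH2:4]`, and the ring stands closed in `COC(=O)[C:5]1=[N:6][N:3](C)[CH2:4][C@@H:1]1C(=O)C(F)(F)F`. As drawn, from left to right, this step is a 1,3-dipolar cycloaddition of a nitrile imine to an alkene.

In the nitrile imine, C5 carries the ester group and is joined by a triple bond to N6, which has the formal positive charge. N3 carries a methyl group and the formal negative charge. C5 and N3 are thus the two ends of the chain C5, N6, N3, and N6 stands in its middle. In the alkene, C1 carries one hydrogen and a carbonyl group that bears a trifluoromethyl group, and a double bond joins it to the methylene end C4. Each partner therefore brings one end of each new bond. Two bonds form: C5-C1 and N3-C4. As drawn, C5-N6 drops to a double bond and C1-C4 drops to a single bond. In the drawn product, the ring runs from C5 through N6, N3, C4 and C1 back to C5. The ester group stays on C5, the methyl group on N3 and the carbonyl group on C1, and the formal charges are gone.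

The level is B3LYP-D3(BJ)/def2-SVP in the gas phase, the energies are given in electronic energy and a barrier is counted from the complex of the two partners, unless something else is named, and the bond orders are of Wiberg's kind, in the IAO basis. The distances to look at are those from C5 to C1 and from N3 to C4: 1% into the stretch of the path in which the bonds change, the electronic energy at B3LYP-D3(BJ)/def2-SVP in the gas phase stands at 3.3 kcal/mol above the complex of the two partners; C5-C1 is 2.77 Å long (bond order 0.04), N3-C4 is 2.64 Å long (0.08).

Where does the transition state lie? The transition state lies at 35% of the stretch of the path in which the bonds change. How high does it stand? The climb comes out as a barrier of 5.7 kcal/mol above the complex of the two partners, in electronic energy at B3LYP-D3(BJ)/def2-SVP in the gas phase. Beside it stands a barrier of 7.0 kcal/mol above the complex of the two partners, in electronic energy at ωB97M-V/def2-TZVP//B3LYP-D3(BJ)/def2-SVP in the gas phase. How early or late is this transition state? At the transition state the two forming bonds stand, on average, at 21% of their change in bond order; under 40% counts as early and over 60% as late, so it is early; the per cent of the stretch measures something else, the place on the way. Along the path the bonds change in one stage.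

Beyond the transition state, the atoms to look at are again C5 with C1 and N3 with C4. 74% into the stretch of the path in which the bonds change, the electronic energy at B3LYP-D3(BJ)/def2-SVP in the gas phase stands at 13.8 kcal/mol below the complex of the two partners; C5-C1 is 1.93 Å long (bond order 0.68), N3-C4 is 1.84 Å long (0.74). At 74% of that stretch the path is not yet at its end: the energy there lies 41.7 kcal/mol above the minimum at the product end of the path. For the whole step the calculation gives a -55.5 kcal/mol reaction energy between the minima at the two ends of the path, in electronic energy at B3LYP-D3(BJ)/def2-SVP in the gas phase.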